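`C[S@@:2]([CH2:8][CH:9]=[CH2:1])=[O:4]`

The ring in which the bonds change has five atoms at the saddle point, S2, O4, C1, C9 and C8, and all five stand in this reaction: `C[S@@:2]([CH2:8][CH:9]=[CH2:1])=[O:4]>>C[S:2][O:4][CH2:1][CH:9]=[CH2:8]`. The step drawn here, read from left to right, is a [2,3]-sigmatropic rearrangement of an allylic sulfoxide or selenoxide (the Mislow-Evans type).

The reactant is allyl methyl sulfoxide. Its sulfur, S2, carries three groups: a methyl group, the oxygen O4 by a bond drawn double, and an allyl chain attached through the methylene carbon C8. The chain runs from C8 to the methine carbon C9 and ends at the terminal methylene carbon C1, with its carbon-carbon double bond drawn between C9 and C1. The drawing gives S2 a defined configuration. Beyond the bonds named here, the three chain carbons bear hydrogen and nothing else, and the methyl group on S2 stays attached to sulfur throughout. Neither structure carries a formal charge as drawn.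

Oxygen and the terminal carbon of the chain are the two atoms that become bonded: C1-O4 forms. At the other end of the chain, C8-S2 breaks. The chain is then held through oxygen, attached by the carbon that stood farthest from sulfur in the reactant. S2-O4 drops to a single bond. Within the chain, C1-C9 drops to a single bond and C9-C8 rises to a double bond.

What is new in the product, the sulfenate ester `[CH2:8]=[CH:9][CH2:1][O:4][S:2]C`, is a chain of sulfur, oxygen and carbon: S2 now bears the methyl group and O4, O4 bears C1, and C8 is a terminal methylene carbon. S2 has no configuration marked as drawn.

Counted from the reactant at its lowest located minimum; in this class one molecule passes through the saddle point; all at B3LYP-D3(BJ)/def2-SVP in the gas phase, the geometries and harmonic frequencies too. Vibrations keep half a quantum each even at absolute zero: the zero-point energy; its change on the way to the saddle point goes into the barrier. In electronic energy 13.5 kcal/mol, with zero-point energy 12.9 kcal/mol: this reaction's correction comes to -0.6 kcal/mol. Over 114 counted reactions of the class: a median of -0.7 kcal/mol, -1.0 kcal/mol to -0.5 kcal/mol for four in five. Among these reactions a correction of -0.7 kcal/mol brought the electronic barrier to the one with zero-point energy, within a margin of 0.3 kcal/mol, in at least four cases in five. What the median correction gives here, 12.8 kcal/mol, misses the computed 12.9 kcal/mol by 0.1 kcal/mol: inside the margin. On the same geometries the more reliable ωB97M-V/def2-TZVP gives this step an electronic barrier of 26.6 kcal/mol.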